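`O=[S@:3]1[CH2:6][CH:4]=[CH:7][C@H:1](C(F)F)[O:5]1`

The bonds at stake are C6-S3 and C1-O5, in `O=[S@:3]1[CH2:6][CH:4]=[CH:7][C@H:1](C(F)F)[O:5]1>>O=[S:3]=[O:5].FC(F)/[CH:1]=[CH:7]/[CH:4]=[CH2:6]`. As drawn, from left to right, this step is a retro-hetero-Diels-Alder loss of sulfur dioxide from a sultine to a diene.

The left side is a single molecule, a six-membered ring of S3, C6, C4, C7, C1 and O5. S3 is bonded to C6 and O5 and carries an unlabelled oxygen outside the ring through a double bond. C6 is a methylene carbon between S3 and C4. C4 and C7 share the one carbon-carbon double bond of the ring. C1 stands between C7 and O5 and carries one hydrogen and the difluoromethyl group. S3 and C1 are both drawn as stereocentres.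

The right side is two separate molecules: sulfur dioxide, built from S3, O5 and the unlabelled oxygen, and an open chain of C6, C4, C7 and C1. C6-S3 breaks, and C1-O5 breaks. No pair of atoms that starts apart ends up joined. C6-C4 rises to a double bond, C7-C1 rises to a double bond, and C4-C7 drops to a single bond. O5-S3 rises to a double bond. C6 is now the methylene end of the diene, and C1 is its other end, with the difluoromethyl group drawn trans to C4 across C7-C1.

The comparison is of electronic energies in the gas phase; only the level of the energy changes: the geometries are those of B3LYP-D3(BJ)/def2-SVP; reaction energies are differences between the separate, relaxed molecules of the two sides. This step's reaction energy is 7.6 kcal/mol at B3LYP/def2-SVP and 14.7 kcal/mol at B3LYP-D3(BJ)/def2-SVP: the reaction energy shifts by +7.1 kcal/mol. In this class, with 326 steps counted, the shift has a median of +7.7 kcal/mol, eight of ten from +6.0 kcal/mol to +8.9 kcal/mol; this step is among those counted and lies inside that span. As to a further step of the class, add 7.7 kcal/mol to its reaction energy at B3LYP/def2-SVP to estimate the one at B3LYP-D3(BJ)/def2-SVP; the margin is 1.7 kcal/mol, that span's farthest reach from its median; such a margin covers the move from one level to the other and says nothing of the error left at the second. On this step: 7.6 kcal/mol plus 7.7 kcal/mol gives 15.3 kcal/mol, where B3LYP-D3(BJ)/def2-SVP gives 14.7 kcal/mol; 0.6 kcal/mol apart, inside the margin. A basis as small as def2-SVP describes oxidised sulfur poorly. On the same geometries the more reliable ωB97M-V/def2-TZVP gives this step a reaction energy of +8.6 kcal/mol.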